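`[CH:7]#[N+:9][CH2-:1].C[Se][CH:2]=[CH2:4]`

C7-C2 and C1-C4 are the two bonds to be made in `[CH:7]#[N+:9][CH2-:1].C[Se][CH:2]=[CH2:4]>>C[Se][C@H:2]1[CH:7]=[N:9][CH2:1][CH2:4]1`, and no bond is to be broken outright.

The step drawn here, read from left to right, is a 1,3-dipolar cycloaddition of a nitrile ylide to an alkene.

What does each partner bring to these bonds? In the ylide `[CH:7]#[N+:9][CH2-:1]`, C7 carries one hydrogen and a triple bond to N9, which bears the positive charge, and C1 is a methylene end with the negative charge. In the alkene `[CH2:4]=[CH:2][Se]C`, C2 carries one hydrogen and the methylseleno group, and C4 is a methylene end.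

Which atoms pair up? C7 joins C2, C1 joins C4, and C2-C4 drops to a single bond.

What is new in `C[Se][C@H:2]1[CH:7]=[N:9][CH2:1][CH2:4]1`? A five-membered ring holds N9, now with a carbon-nitrogen double bond to C7 and no formal charge. C2, bearing the methylseleno group, is a stereocentre as drawn.

Both barriers are electronic energies in the gas phase, counted from the separated molecules, on geometries from B3LYP-D3(BJ)/def2-SVP.

This step's barrier is 4.6 kcal/mol at B3LYP-D3(BJ)/def2-SVP and 5.9 kcal/mol at B3LYP-D3(BJ)/def2-TZVP: it moves by +1.3 kcal/mol.

The moves of 250 steps computed alike in its class have the median +1.9 kcal/mol; eight of ten are found in the span from +1.4 kcal/mol to +2.6 kcal/mol: this step lies under the lower end of that span.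

For a next step computed alike expect the barrier at B3LYP-D3(BJ)/def2-TZVP within 0.7 kcal/mol of its barrier at B3LYP-D3(BJ)/def2-SVP plus the class's median: it held in eight of ten or more of these steps.

The bare distance between this step's two barriers is 1.3 kcal/mol; once the median is added the distance is 0.6 kcal/mol (the sum: 6.5 kcal/mol): within the allowance; the allowance is the greater distance from the median to an end of the span, so a step past the end nearer the median may still lie within it.

The 250 steps counted include this step.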